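How far along its path does the saddle point of this step lie, and where does that put it among steps of the same kind?

Good question, and we can begin with the drawing alone, reading which groups sit on or next to the reacting atoms: `C[N-:3][N+:1]#[C:4]C(F)(F)F.C[C@@H](C(F)(F)F)[CH:8]=[O:9]>>C[C@@H](C(F)(F)F)[C@H:8]1[N:3](C)[N:1]=[C:4](C(F)(F)F)[O:9]1`. Take the left-hand molecule atom by atom. A methyl group sits on N3, which bears the formal negative charge. N3 is bonded to N1, which bears the formal positive charge and no group of its own. N1 is joined by a triple bond to C4, and C4 carries a trifluoromethyl group. So the chain of N3, N1 and C4 has a group on each end and none in the middle.

Now the right-hand molecule, an aldehyde. C8 is joined to O9 by a double bond, and C8 carries one hydrogen. O9 carries nothing further. Next to C8 stands a carbon that is a stereocentre, with a methyl group, a trifluoromethyl group and a hydrogen on it. So one trifluoromethyl group stands directly on C4, and the other stands one carbon away from C8.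

The step drawn here, read from left to right, is a 1,3-dipolar cycloaddition of a nitrile imine to a carbonyl group.

What has to happen between these atoms? Let us go through the bonds one at a time. C4-O9 forms, a new bond between the carbon end of the nitrile imine and the oxygen of the aldehyde. N3-C8 forms, a new bond between the nitrogen end of the nitrile imine and the aldehyde carbon. C4-N1 drops to a double bond. O9-C8 drops to a single bond.

Walk round the product and you pass O9, C4, N1, N3 and C8 and return to O9: a ring of five atoms, as drawn. The methyl group stays on N3 and the trifluoromethyl group stays on C4. C8 now holds O9, N3, its hydrogen and the side chain with the stereocentre. C8 is itself a stereocentre in the product. At the saddle point the reacting atoms C4, O9, C8, N3 and N1 form a ring of five atoms.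

How far a bond has come means the share that it has made of its change in Wiberg bond order between the path's two ends; energies are electronic, at B3LYP-D3(BJ)/def2-SVP, in the gas phase, counted from the complex of the two partners. The step has a barrier of 9.1 kcal/mol and a reaction energy of -46.7 kcal/mol. The saddle point in numbers: C4-O9 2.07 Å (bond order 0.25) and N3-C8 2.16 Å (bond order 0.30). There the two forming bonds have come 27% of their way on the mean; in its class, 62 steps computed alike, the median is 26% and eight of ten lie between 25% and 29%: this step lies inside that span. Cut in two at their median reaction energy, -43.1 kcal/mol, these steps stand so: the more downhill half has its saddle points at a median of 26%, the other half at 27%: within a point of each other: in this class the two halves do not part; this step is of the more downhill half. The 159 classes computed alike, cut in three by their median reaction energies: in the most downhill third (-108.0 kcal/mol to -34.6 kcal/mol) the classes' saddle points lie at a median of 26%, in the middle third at 39%, in the third at the uphill end (-9.5 kcal/mol to +38.3 kcal/mol) at 51%; this step's class, at -43.1 kcal/mol, is of the first third; for related steps textbooks know this direction, the more downhill the earlier the saddle point, as the Hammond postulate. On a next step of this step's class allow for 3 points to either side of the class's median: eight of ten or more of its steps lie within that.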